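`O=[C:2]1[N:8](Cc2ccoc2)[C:1](=O)[N:5]1Cc1ccoc1`

The starting molecule has a four-membered ring in which nitrogen and carbon alternate. N8 and N5 are the two ring nitrogens, and each bears a methylene group that leads on to a furan ring. C1 and C2 are the two ring carbons; each stands between both nitrogens and carries a carbonyl oxygen outside the ring. The two halves of the molecule are drawn alike. The step as drawn is `O=[C:2]1[N:8](Cc2ccoc2)[C:1](=O)[N:5]1Cc1ccoc1>>O=[C:2]=[N:8]Cc1ccoc1.O=[C:1]=[N:5]Cc1ccoc1`. As drawn, from left to right, this step is an uncatalysed gas-phase cycloreversion of an isocyanate dimer (a 1,3-diazetidine-2,4-dione).

Comparing the two sides, N8-C1 and C2-N5 break, while the two other ring bonds stay in place. C2 remains with N8, and C1 remains with N5, so the ring falls into two molecules of one and the same structure, `O=C=NCc1ccoc1`. N8-C2 rises to a double bond, and N5-C1 rises to a double bond. Each carbon keeps its oxygen, and each nitrogen keeps its methylene group and furan ring. As drawn, no bond of a furan ring forms or breaks.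

The saddle point of this step and the minima on both sides were optimised at B3LYP-D3(BJ)/def2-SVP in gas phase; every other level supplies single-point energies on those structures. Several questions are then open. How high is the saddle point above the ring? Which way does each other level move that number, and by how much? Does the energy between the two sides depend on the level as well?

Unless something else is named, an energy here is an electronic energy at B3LYP-D3(BJ)/def2-SVP in the gas phase, and a barrier is counted from the reactant at its lowest located minimum. The shifts come first. In electronic energy in the gas phase, the change from B3LYP-D3(BJ)/def2-SVP to B3LYP/def2-SVP//B3LYP-D3(BJ)/def2-SVP moves the barrier, counted from the reactant at its lowest located minimum, by 0.4 kcal/mol, which counts as about the same. In the next case the basis set has another name as well. In electronic energy in the gas phase, the change from B3LYP-D3(BJ)/def2-SVP to B3LYP/6-31G(d)//B3LYP-D3(BJ)/def2-SVP lowers the barrier, counted from the reactant at its lowest located minimum, by 1.8 kcal/mol. In the last case functional and basis set both have other names. In electronic energy in the gas phase, the change from B3LYP-D3(BJ)/def2-SVP to M06-2X/6-311+G(d,p)//B3LYP-D3(BJ)/def2-SVP moves the barrier, counted from the reactant at its lowest located minimum, by 0.1 kcal/mol, which counts as about the same.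

Now the barriers themselves, in the same order, beginning at the geometry's own level. Opening the ring costs a barrier of 39.0 kcal/mol in electronic energy above the reactant at its lowest located minimum at B3LYP-D3(BJ)/def2-SVP in the gas phase. The next entry is a barrier of 38.5 kcal/mol in electronic energy above the reactant at its lowest located minimum at B3LYP/def2-SVP//B3LYP-D3(BJ)/def2-SVP in the gas phase. Then comes a barrier of 37.2 kcal/mol in electronic energy above the reactant at its lowest located minimum at B3LYP/6-31G(d)//B3LYP-D3(BJ)/def2-SVP in the gas phase. The series ends with a barrier of 39.0 kcal/mol in electronic energy above the reactant at its lowest located minimum at M06-2X/6-311+G(d,p)//B3LYP-D3(BJ)/def2-SVP in the gas phase.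

The two sides of the step remain to be compared, again in this order. The ring and the two isocyanate molecules differ by a reaction energy of 19.2 kcal/mol in electronic energy between the separate, relaxed molecules of the two sides at B3LYP-D3(BJ)/def2-SVP in the gas phase. The following entry is a reaction energy of 13.2 kcal/mol in electronic energy between the separate, relaxed molecules of the two sides at B3LYP/def2-SVP//B3LYP-D3(BJ)/def2-SVP in the gas phase. Then stands a reaction energy of 12.6 kcal/mol in electronic energy between the separate, relaxed molecules of the two sides at B3LYP/6-31G(d)//B3LYP-D3(BJ)/def2-SVP in the gas phase. The series ends with a reaction energy of 17.0 kcal/mol in electronic energy between the separate, relaxed molecules of the two sides at M06-2X/6-311+G(d,p)//B3LYP-D3(BJ)/def2-SVP in the gas phase.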